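`C[Si](C)(C)C[C:6]1=[C:8](C)[CH2:1][C:5](=[O:3])[CH2:2]1>>C[Si](C)(C)C[C:6]([C:8](C)=[CH2:1])=[CH2:2].[C-:5]#[O+:3]`

`C[C:8]1=[C:6](c2ncco2)[CH2:2][C:5](=[O:3])[CH2:1]1>>C[C:8]([C:6](c1ncco1)=[CH2:2])=[CH2:1].[C-:5]#[O+:3]`

The pair shown is made of two reactions of a single class: from left to right as drawn, a cheletropic loss of carbon monoxide from a cyclic ketone to a diene each time.

Same in both reactions: the left-hand side is one molecule, a cyclic ketone with a five-membered carbon ring, and the right-hand side is two molecules, an open-chain diene and carbon monoxide. The ring atoms carry the same labels in the two members. C5 is the carbonyl carbon, with O3 on it, and C1 and C2 are the methylene carbons on either side of it. C6 and C8 are the two carbons of the ring double bond; C1 is joined to C8, and C2 to C6. On the right-hand side, C2-C5 and C1-C5 are gone, so the ring is open and C5 and O3 make up the carbon monoxide, with C5-O3 drawn as a triple bond. C2-C6 rises to a double bond, as does C8-C1, and C6-C8 drops to a single bond. The one group that is changed sits on C6, on both sides. The (trimethylsilyl)methyl member has a methylene carbon there that carries the silicon; the oxazol-2-yl member has the oxazole ring, joined through its carbon between nitrogen and oxygen. C6 is itself an atom whose bonds change, with C2 and C8 next to it.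

Either member's reaction energy is a difference between the separate, relaxed molecules of the two sides: right-hand side less left-hand side; which member has the lower, that is the more negative, reaction energy is said only for differences above 1.0 kcal/mol; only the medium changes; the reaction energies stay electronic and at B3LYP-D3(BJ)/def2-SVP; in the solvent model no structure is relaxed again: reactants and products stand as optimised in the gas phase. For the reaction energy in the gas phase the calculation returns 32.8 kcal/mol for the (trimethylsilyl)methyl member and 35.8 kcal/mol for the oxazol-2-yl member, so that the (trimethylsilyl)methyl member lies 3.0 kcal/mol lower. The (trimethylsilyl)methyl member has a reaction energy of 34.1 kcal/mol in a conductor-like polarizable continuum model of toluene, the oxazol-2-yl member one of 37.2 kcal/mol; the difference comes to 3.1 kcal/mol, and the lower value belongs to the (trimethylsilyl)methyl member. The oxazol-2-yl member's reaction energy less the (trimethylsilyl)methyl member's equals the energy of an exchange on paper, in which the oxazol-2-yl member's reaction runs forwards and the (trimethylsilyl)methyl member's backwards. From the gas phase to the conductor-like model of toluene, +1.3 kcal/mol is the shift of the (trimethylsilyl)methyl member's reaction energy and +1.4 kcal/mol that of the oxazol-2-yl member's; that takes the difference from +3.0 kcal/mol to +3.1 kcal/mol: a change of 0.1 kcal/mol. For 320 pairs from 264 reactions of the class, a pair's difference changes by a median of 0.2 kcal/mol, against 1.3 kcal/mol for a reaction energy alone, both as sizes; in eight pairs out of ten the change is 0.4 kcal/mol or less; 192 pairs can be ranked in the gas phase, and in the conductor-like model of toluene the ranking is unchanged in 178, reversed in none and lost, as too close, in 14; this pair is part of that count. Given a further pair from this class, estimate the difference in the conductor-like model of toluene by the one in the gas phase; eight times out of ten the two lie within 0.4 kcal/mol; the lower member stays the lower in 178 of 192 pairs that can be ranked; single reaction energies are shifted at least twice as much, 1.3 kcal/mol against 0.2 kcal/mol in the median; the accuracy of the continuum model is not what these counts test. Carried over unchanged, this pair's difference would be off by 0.1 kcal/mol, within the 0.4 kcal/mol allowed; the ranking is the same both times: the (trimethylsilyl)methyl member lies lower in the gas phase and in the conductor-like model of toluene.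

How often such an estimate holds was counted on some computed cases of the class; for further cases it may hold less often.

The gas-phase reaction energies are better taken from ωB97M-V/def2-TZVP, which on the same geometries gives +27.4 kcal/mol for the (trimethylsilyl)methyl member and +29.1 kcal/mol for the oxazol-2-yl member.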